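In `C/[CH:4]=[C:9](\[C:3](N)=C/O)[NH2:1]>>C[CH:4](/[C:3](N)=C\O)[C-:9]=[NH2+:1]`, C3-C4 has to be made and C3-C9 has to be broken: how far is the barrier of such a step corrected, and what margin do I keep on a further one?

A carbon-carbon bond forms, a carbon-carbon bond breaks, a carbon-nitrogen single bond becomes a double bond and a carbon-carbon double bond becomes a single bond: this step and the other members of its class, steps that start from one molecule, taken from a public data set and computed anew, share this pattern of bonds. In the steps of one class the same bonds change and the same ones share an atom; the members have at most 10 non-hydrogen atoms.

Start with the reactant, `C/[CH:4]=[C:9]([NH2:1])\[C:3](N)=C/O`, an open-chain diene with eight non-hydrogen atoms. C4 bears a methyl group and one hydrogen and stands double-bonded to C9. C9 bears the amino group of N1 and a single bond to C3. C3 bears a second amino group and a double bond to an unlabelled carbon, which carries a hydroxyl group and one hydrogen. In the step, C3-C9 breaks and C3-C4 forms. C9-C4 drops to a single bond, and C9-N1 rises to a double bond. At the saddle point C3, C4 and C9 form a three-membered ring, and N1 lies outside it. New in the product, `C[CH:4]([C-:9]=[NH2+:1])/[C:3](N)=C\O`, is the bond between C4 and C3: C4 now bears the methyl group, one hydrogen, C3 and C9. C9 has no hydrogen and carries a formal negative charge, and N1, with two hydrogens, carries a formal positive charge.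

Measured from the minimum at the reactant end of the path, the two barriers share one level, B3LYP-D3(BJ)/def2-SVP, which also gave geometries and harmonic frequencies; the gas counts as ideal, 1 atm, 298.15 K; in this class one molecule passes through the saddle point. From electronic to Gibbs free energy a barrier adds three changes: zero-point energy, thermal enthalpy, and entropy times minus the temperature. In free energy the barrier of this step reads 62.1 kcal/mol, in electronic energy 63.5 kcal/mol: they differ by the correction, -1.4 kcal/mol. -1.6 kcal/mol is the median correction over 110 of the class's steps, and -2.5 kcal/mol to -0.8 kcal/mol holds four in five of them; the step told here lies inside that range. On a further step of the class take 1.6 kcal/mol off the electronic barrier and keep a margin of 0.9 kcal/mol: that held in at least four of five counted steps. On this step the rule predicts 61.9 kcal/mol, the calculation finds 62.1 kcal/mol, 0.2 kcal/mol away, inside the margin.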